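Look at the reactant `C=[C:3]([N:2]=[C:7](N)N)[NH:9]N` with me and ask what sits on the reacting atoms. C3 is a vinyl carbon: it carries a terminal methylene group by a double bond, the bridging nitrogen N2, and the hydrazinyl nitrogen N9, which itself bears a hydrogen and an amino group. N2 is doubly bonded to C7, and C7 carries two amino groups. Now look at the product `C=[C:3]=[N:2][C:7](N)(N)[NH:9]N`. N9 has left C3 and sits on C7, which now has four single bonds, all to nitrogen. C3 is the middle atom of a cumulated chain between the methylene carbon and N2.

Which bonds must change? N9-C7 forms and N9-C3 breaks. C7-N2 drops to a single bond, and C3-N2 rises to a double bond. The four atoms C3, N2, C7 and N9 close a ring of four atoms in the transition state.

What would you say from the structures alone? A forecaster who saw no numbers reasoned that the lone pair on N9 could add to C7. It reasoned that the two amino groups on C7 would let that carbon accept a tetrahedral arrangement. It therefore expected the new contact to gain bonding character while the old bond was still short. The forecaster pictured an addition phase and then an expulsion phase, two stages through a single transition state. The forecaster judged the product to be costly, with a cumulene formed and the conjugation at C7 given up, and so it expected a late transition state. The forecaster thought that a migration through a four-membered ring with a cumulene forming would be expensive, and it guessed its barrier accordingly.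

Now we walk the path, and two conventions come with us. For the energies, the level is B3LYP-D3(BJ)/def2-SVP in the gas phase and the energies are given in electronic energy, unless something else is named; a barrier is counted from the minimum at the reactant end of the path. For the bonds, bond orders are Wiberg bond orders in the IAO basis.

Where do N9 and its two carbon partners stand at the start of the stretch? The calculation gives this answer for the molecule there: at 1% of the stretch of the path in which the bonds change the electronic energy at B3LYP-D3(BJ)/def2-SVP in the gas phase is 33.7 kcal/mol above the minimum at the reactant end of the path, with N9-C7 at 2.30 Å (bond order 0.06), N9-C3 at 1.46 Å (0.98).

Keep your eye on the same two distances and go to the other end of the stretch. There, by the calculation, at 99% of that stretch the energy is 50.0 kcal/mol, with N9-C7 at 1.51 Å (bond order 0.91), N9-C3 at 2.25 Å (0.08).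

Do the two bonds at N9 change in a sequence? On the sequence: the blind forecast that N9-C7 would change before N9-C3 along the path holds: along the path N9-C7 changes before N9-C3. And how many stages does the path have? On the shape of the path: the forecast that the path would run in two stages does not hold: along the path the bonds change in one stage.

Where on this stretch does the top lie? On the position: the forecast that the transition state would be late holds: judged by how far the bond changes have come, the transition state is late.

How high is the top? The calculation gives a 62.7 kcal/mol barrier in electronic energy above the minimum at the reactant end of the path at B3LYP-D3(BJ)/def2-SVP in the gas phase. On the same geometries, the second level gives a 59.7 kcal/mol barrier in electronic energy above the minimum at the reactant end of the path at ωB97M-V/def2-TZVP//B3LYP-D3(BJ)/def2-SVP in the gas phase. On the height: the blind forecast of 48.0 kcal/mol for the barrier in electronic energy above the minimum at the reactant end of the path at B3LYP-D3(BJ)/def2-SVP in the gas phase came out 14.7 kcal/mol too low.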